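`CC[N:5]=[N+:4]=[N-:1].O=[N+]([O-])c1cccc([C:6]#[CH:7])c1`

The ring of atoms in which the bonds change has five members: N1, N4 and N5 from the azide, C6 and C7 from the alkyne. The case is drawn as `CC[N:5]=[N+:4]=[N-:1].O=[N+]([O-])c1cccc([C:6]#[CH:7])c1>>CC[n:5]1[n:4][n:1][c:6](-c2cccc([N+](=O)[O-])c2)[cH:7]1`. The step drawn here, read from left to right, is a 1,3-dipolar cycloaddition of an azide to an alkyne.

In the drawing, N5 carries the ethyl group, N4 stands in the middle of the azide chain with a formal positive charge, and N1 is the terminal atom of that chain with a formal negative charge. C6 carries the benzene ring, on which the nitro group sits meta to the alkyne, and C7 carries the alkyne hydrogen. Two bonds form, N5-C7 and N1-C6. Read around the product ring, the atoms run N5, N4, N1, C6, C7 and back to N5. N1 ends up with two ring neighbours, N4 and C6. N5 has N4, C7 and the ethyl group as neighbours, and C7 has C6, N5 and its hydrogen. C7-C6 is a triple bond on the left of the drawing and a ring bond on the right. N5-N4 and N4-N1 are double bonds on the left and ring bonds on the right. No bond of the ethyl group or the nitro group changes in the drawing.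

The setting, unless another is named: electronic energy, B3LYP-D3(BJ)/def2-SVP, the gas phase, with a barrier measured from the complex of the two partners. By bond order is meant the Wiberg bond order in the IAO basis, by charge the IAO charge. The path has a single stage.

Along this path, the atoms to watch are N5 and C7 on one side of the ring and N1 and C6 on the other. 1% into the stretch of the path in which the bonds change, the electronic energy at B3LYP-D3(BJ)/def2-SVP in the gas phase stands at 12.6 kcal/mol above the complex of the two partners; N5-C7 is 2.42 Å long (bond order 0.08), N1-C6 is 2.61 Å long (0.06).

Where on the path does the transition state lie? The transition state comes at 29% of the stretch of the path in which the bonds change. How high does it stand? The climb comes out as a barrier of 18.8 kcal/mol at B3LYP-D3(BJ)/def2-SVP in the gas phase, in electronic energy, above the complex of the two partners, set beside a barrier of 22.6 kcal/mol at ωB97M-V/def2-TZVP//B3LYP-D3(BJ)/def2-SVP in the gas phase, in electronic energy, above the complex of the two partners.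

How long are N5-C7 and N1-C6 at that saddle point? 29% into the stretch of the path in which the bonds change, the electronic energy at B3LYP-D3(BJ)/def2-SVP in the gas phase stands at 18.8 kcal/mol above the complex of the two partners; N5-C7 is 2.12 Å long (bond order 0.31), N1-C6 is 2.28 Å long (0.26). And how far have these two forming bonds moved in bond order there? At the transition state the two forming bonds stand, on average, at 22% of their change in bond order; under 40% counts as early and over 60% as late, so it is early; the per cent of the stretch measures something else, the place on the way.

The same two bonds, N5-C7 and N1-C6, are the ones to read again on the way down from the saddle point. 48% into the stretch of the path in which the bonds change, the electronic energy at B3LYP-D3(BJ)/def2-SVP in the gas phase stands at 12.9 kcal/mol above the complex of the two partners; N5-C7 is 1.91 Å long (bond order 0.59), N1-C6 is 2.07 Å long (0.52).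

The point at 48% of that stretch is not the path's end: its energy stands 84.3 kcal/mol above the minimum at the product end of the path. The step carries a -71.4 kcal/mol reaction energy at B3LYP-D3(BJ)/def2-SVP in the gas phase, in electronic energy, between the minima at the two ends of the path.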